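`Cl[C:8]1=[CH:6][CH:1]=[CH:5]CC1.C[C:9]#[C:2]C#N`

Start with the ring of six reacting atoms in this step, C8, C6, C1, C5, C9 and C2: `Cl[C:8]1=[CH:6][CH:1]=[CH:5]CC1.C[C:9]#[C:2]C#N>>C[C:9]1=[C:2](C#N)[C@@:8]2(Cl)CC[C@@H:5]1[CH:1]=[CH:6]2`. What can you read off the drawing? In `Cl[C:8]1=[CH:6][CH:1]=[CH:5]CC1`, C8 carries the chlorine. In `C[C:9]#[C:2]C#N`, C9 carries the methyl group and C2 carries the cyano group. Two new bonds appear: C8-C2 forms, and C5-C9 forms. C6-C1 rises to a double bond. C8-C6 drops to a single bond, and C1-C5 drops to a single bond. C2-C9 is drawn triple on the left and double on the right. The step drawn here, read from left to right, is a Diels-Alder reaction with an alkyne as the dienophile.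

Now to our question. How high is the barrier of this step? Is it one number or several? In which kind of energy do you quote it, and from which starting point do you count it? Keep those questions open while we go through the values.

Let us fix the convention: unless the sentence names something else, read every energy as electronic energy at ωB97M-V/def2-TZVP on geometries from B3LYP-D3(BJ)/def2-SVP in the gas phase and every barrier as measured from the separated molecules. Begin with the bare electronic energy, where the step has a barrier that comes to 23.4 kcal/mol above the separated molecules, in electronic energy at ωB97M-V/def2-TZVP//B3LYP-D3(BJ)/def2-SVP in the gas phase.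

Now go from one kind of energy to the next. What comes with zero-point energy? The step then has a barrier that comes to 24.7 kcal/mol above the separated molecules, in electronic energy with zero-point energy at ωB97M-V/def2-TZVP//B3LYP-D3(BJ)/def2-SVP in the gas phase. And with enthalpy? You reach a barrier that comes to 24.1 kcal/mol above the separated molecules, in enthalpy at ωB97M-V/def2-TZVP//B3LYP-D3(BJ)/def2-SVP in the gas phase.

The free energy of activation is the free energy of the transition state minus the free energy of the starting species. For this step, you get a barrier that comes to 36.8 kcal/mol above the separated molecules, in free energy (harmonic, 1 atm) at ωB97M-V/def2-TZVP//B3LYP-D3(BJ)/def2-SVP in the gas phase. What about the treatment of the low modes? Here you find a barrier that comes to 37.3 kcal/mol above the separated molecules, in free energy (low modes after Grimme, 1 atm) at ωB97M-V/def2-TZVP//B3LYP-D3(BJ)/def2-SVP in the gas phase. And the standard state? The harmonic treatment brings you to a barrier that comes to 34.9 kcal/mol above the separated molecules, in free energy (harmonic, 1 M) at ωB97M-V/def2-TZVP//B3LYP-D3(BJ)/def2-SVP in the gas phase. The treatment after Grimme brings you to a barrier that comes to 35.4 kcal/mol above the separated molecules, in free energy (low modes after Grimme, 1 M) at ωB97M-V/def2-TZVP//B3LYP-D3(BJ)/def2-SVP in the gas phase.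

So far, every count has begun at the separated molecules. Where else can you begin? The two partners also form a complex, and that minimum at the reactant end of the path is a starting point of its own. Counted from there, the step has a barrier that comes to 28.0 kcal/mol above the complex of the two partners, in electronic energy at ωB97M-V/def2-TZVP//B3LYP-D3(BJ)/def2-SVP in the gas phase. In free energy, you get a barrier that comes to 31.7 kcal/mol above the complex of the two partners, in free energy (harmonic, 1 atm) at ωB97M-V/def2-TZVP//B3LYP-D3(BJ)/def2-SVP in the gas phase.

How far apart do the two zeros lie? Counted from the complex of the two partners the barrier in electronic energy at B3LYP-D3(BJ)/def2-SVP in the gas phase is 6.4 kcal/mol higher than counted from the separated molecules. The depth of the complex is no sharp number here: in a double-zeta basis close partners borrow each other's basis functions, and that lowers both the complex and the transition state by a few kcal/mol against the separated molecules.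

Where does the step lead? The step has a reaction energy of -45.9 kcal/mol between the minima at the two ends of the path, in electronic energy at ωB97M-V/def2-TZVP//B3LYP-D3(BJ)/def2-SVP in the gas phase. The path has a reaction energy of -41.2 kcal/mol between the minima at the two ends of the path, in electronic energy at B3LYP-D3(BJ)/def2-SVP in the gas phase.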